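Two reactions: the difluoromethyl member `FC(F)[C:1]1=[CH:2][CH:5]=[CH:3][CH2:4][S:8]1>>FC(F)[C:1](/[CH:2]=[CH:5]\[CH:3]=[CH2:4])=[S:8]` and the methoxycarbonyl member `COC(=O)[C:1]1=[CH:2][CH:5]=[CH:3][CH2:4][S:8]1>>COC(=O)[C:1](/[CH:2]=[CH:5]\[CH:3]=[CH2:4])=[S:8]`. One class holds both reactions shown: taken from left to right as drawn, either one is a six-electron ring opening of a 2H-thiopyran, in which the bond from sulfur to the saturated ring carbon breaks, to an open-chain thiocarbonyl compound with a cis middle double bond.

One thing differs between the two structures: the difluoromethyl member carries a difluoromethyl group where the methoxycarbonyl member carries a methoxycarbonyl group. Left-hand side, either member: a six-membered ring of five carbons and one sulfur, with two ring double bonds. In that ring, S8 links C1 to C4, C4 is a methylene carbon, and the double bonds are C2-C1 and C3-C5. Right-hand side, either member: an open chain with a thiocarbonyl at C1 and a terminal methylene at C4. S8-C4 breaks, and the ring is gone with it. S8-C1, C5-C2 and C4-C3 each rise to a double bond. C2-C1 and C3-C5 each drop to a single bond. The changed group sits on C1 on both sides, directly on an atom whose bonds change. On the left, C1 is the ring carbon bonded to S8 and C2; on the right, C1 is the thiocarbonyl carbon. In the difluoromethyl member, the carbon attached to C1 bears two fluorines and a hydrogen; in the methoxycarbonyl member, it is the ester carbonyl carbon.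

Which member has the lower, that is the more negative, reaction energy is said only for differences above 1.0 kcal/mol; what is compared throughout is the electronic reaction energy in the gas phase; the structures of reactants and products were optimised once, at B3LYP-D3(BJ)/def2-SVP, and both levels use them; either member's reaction energy is a difference between the reactant and the product, each at its lowest located minimum: right-hand side less left-hand side. At M06-2X/def2-TZVP the reaction energy of the difluoromethyl member is 19.9 kcal/mol and that of the methoxycarbonyl member 24.2 kcal/mol, so that the difluoromethyl member lies 4.3 kcal/mol lower. For the reaction energy at ωB97M-V/def2-TZVP the calculation returns 20.7 kcal/mol for the difluoromethyl member and 25.3 kcal/mol for the methoxycarbonyl member: a difference of 4.6 kcal/mol, and the difluoromethyl member lies lower. The difference, the methoxycarbonyl member's reaction energy less the difluoromethyl member's, is itself a reaction energy: that of a formal exchange, the methoxycarbonyl member's reaction run forwards and the difluoromethyl member's run backwards. Putting ωB97M-V/def2-TZVP in place of M06-2X/def2-TZVP shifts the difluoromethyl member's reaction energy by +0.8 kcal/mol and the methoxycarbonyl member's by +1.1 kcal/mol; that takes the difference from +4.3 kcal/mol to +4.6 kcal/mol: a change of 0.3 kcal/mol. Within the class (263 counted pairs from 242 reactions), the median shift of a reaction energy is 1.4 kcal/mol in size, the median change of a difference 0.3 kcal/mol; eight in ten differences change by 0.5 kcal/mol or less; a lower member is named at M06-2X/def2-TZVP in 221 pairs; at ωB97M-V/def2-TZVP that member stays lower in 217, gives way in none, and the call is too close in 4; this pair was itself counted. If a further pair from the class is to be judged, the difference at M06-2X/def2-TZVP serves as the estimate at ωB97M-V/def2-TZVP, to within 0.5 kcal/mol eight times out of ten; of the 221 ranked pairs the ranking survives in 217; the 0.3 kcal/mol of a difference compares with 1.4 kcal/mol for a reaction energy on its own: at least double; whether either level is right in itself, these counts do not say. In this pair the difference changes by 0.3 kcal/mol, within the rule's 0.5 kcal/mol; at M06-2X/def2-TZVP as at ωB97M-V/def2-TZVP, the lower reaction energy belongs to the difluoromethyl member.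

How often such an estimate holds was counted on some computed cases of the class; for further cases it may hold less often.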